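Which groups sit on or next to the reacting atoms? The step is drawn as `C[CH:9]=[CH2:4].O=C[CH2:6][CH3:1]>>O=C[CH:6]=[CH2:1].C[CH2:9][CH3:4]`. In propene, `C[CH:9]=[CH2:4]`, a methyl group sits on C9, one carbon of the double bond, and the other carbon, C4, is a methylene end that carries only hydrogens. In propanal, `O=C[CH2:6][CH3:1]`, the formyl group sits on C6, and C1 is the methyl carbon at the far end of the chain. C6 bears H6, one further hydrogen, the formyl group and C1. C1 bears H1 and two further hydrogens. What is called its class here: steps of two public data sets, computed anew, whose bonds form, break and change in order between the same elements and in the same pattern as this one's.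

What does each molecule do in this step? Propanal gives up two hydrogens, one from each of two neighbouring carbons, and propene takes up both across its double bond. H6 passes from C6 to C9, and H1 passes from C1 to C4. All four molecules are neutral, and none of them as drawn holds a ring.

Which bonds change? C9-H6 forms and C4-H1 forms. H6-C6 breaks and H1-C1 breaks. C6-C1 rises to a double bond, and C9-C4 drops to a single bond. The carbon-oxygen double bond of the formyl group and the methyl group on C9 stand unchanged on both sides of the arrow.

What shape do the reacting atoms take on the way? At the saddle point C9, H6, C6, C1, H1 and C4 form a ring of six atoms.

What is new in the products? Propenal, `[CH2:1]=[CH:6]C=O`, carries its formyl group on a new carbon-carbon double bond, with C1 as a methylene end. Propane, `C[CH2:9][CH3:4]`, is saturated, with C4 as a new methyl end.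

Electronic energies in the gas phase, barriers from the separated molecules; both levels on geometries from B3LYP-D3(BJ)/def2-SVP. -6.0 kcal/mol: by so much this step's barrier moves from B3LYP/def2-SVP, 42.9 kcal/mol, to B3LYP-D3(BJ)/def2-SVP, 36.9 kcal/mol. Eight of ten of the 71 steps of its class computed alike show a move between -6.9 kcal/mol and -4.7 kcal/mol, with a median of -5.7 kcal/mol: this step lies inside that span. The barrier at B3LYP/def2-SVP with the class's median added came within 1.2 kcal/mol of the barrier at B3LYP-D3(BJ)/def2-SVP in eight of ten or more of these steps: allow for as much on a next step of the class. On this step itself 42.9 kcal/mol with the median added gives 37.2 kcal/mol, 0.3 kcal/mol from the 36.9 kcal/mol at B3LYP-D3(BJ)/def2-SVP: within that allowance; without the median added the miss is 6.0 kcal/mol; this step is itself among the 71 steps counted.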